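Which bonds change, and between which atoms, in the step `C[BH-:9](C)[O+:6]=[CH:4]Cc1ccoc1>>C[B:9](C)[O:6][CH2:4]Cc1ccoc1`? B9 carries two methyl groups and H9, and it is bonded to O6, which is double-bonded to C4. The step drawn here, read from left to right, is a hydride shift from boron to carbon in the Lewis adduct of a borane and a carbonyl compound. The left-hand structure is the adduct of dimethylborane with an aldehyde, with a formal negative charge on B9 and a formal positive charge on O6. C4 is the carbonyl carbon of that aldehyde, and it bears one hydrogen and a methylene group. That methylene group is attached to a furan ring. The ring has five atoms, and the point of attachment is a ring carbon that is not bonded to the ring oxygen. In the step, the B9-H9 bond breaks and the H9-C4 bond forms. C4-O6 drops to a single bond. C4 then bears two hydrogens, the former H9 among them. The right-hand structure is a borinic ester: B9 has three bonds, to two methyl carbons and O6, O6 has two bonds, to B9 and C4, and the drawing carries no formal charges.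

One level serves throughout, B3LYP-D3(BJ)/def2-SVP, and the energies are electronic; the zero of every barrier is the reactant at its lowest located minimum; the structures are the gas-phase ones throughout, and a solvent model is laid on them in single-point calculations. For this step the calculation gives a barrier of 14.1 kcal/mol in a conductor-like polarizable continuum model of acetonitrile and of 14.8 kcal/mol in the SMD (solvation model based on density) continuum model of acetonitrile, and the shift is +0.7 kcal/mol. Taking the 257 counted steps of the class together, the shift of the barrier has +0.6 kcal/mol as its median and +0.3 kcal/mol to +0.8 kcal/mol as the span of eight in ten; this step belongs to those counted and lies within that span. When a further step of the class is taken up, add 0.6 kcal/mol to its barrier in the conductor-like model of acetonitrile to estimate the one in the SMD model of acetonitrile, in most cases within 0.3 kcal/mol, the farthest that the span runs from its median; the margin is on the shift alone, not on how true either model is. Carried out on this step, the rule gives 14.1 kcal/mol plus 0.6 kcal/mol, that is 14.7 kcal/mol; in the SMD model of acetonitrile the calculation finds 14.8 kcal/mol, a distance of 0.1 kcal/mol, inside the margin; with nothing added the gap would be 0.7 kcal/mol.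

How often such an estimate holds was counted on some computed cases of the class; for further cases it may hold less often.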